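Bonds to make and break in `CC(=O)[N-:3]/[N+:5](C)=[N:1]/C.FC[C:7]#[CH:4]>>CC(=O)[N:3]1[N:5](C)[N:1](C)[C:7](CF)=[CH:4]1`: N1-C7 and N3-C4 are the two to make, and the list of bonds to break is empty. The step drawn here, read from left to right, is a 1,3-dipolar cycloaddition of an azimine to an alkyne. The left side holds two molecules. The azimine `C/[N:1]=[N+:5](\C)[N-:3]C(C)=O` is an open chain of three nitrogen atoms: N3 at one end, carrying the acetyl group and the formal negative charge; N5 in the middle, carrying a methyl group and the formal positive charge; N1 at the other end, carrying a methyl group and joined to N5 by a double bond. The alkyne `[CH:4]#[C:7]CF` has its triple bond between C4, the end carbon with one hydrogen on it, and C7, which carries the fluoromethyl group. The right side holds one molecule, `CC(=O)[N:3]1[CH:4]=[C:7](CF)[N:1](C)[N:5]1C`, a five-membered ring of N3, N5, N1, C7 and C4. As drawn, N1-C7 joins the carbon carrying the fluoromethyl group to the methylated end of the chain, and N3-C4 joins the terminal alkyne carbon to the acetylated end. In the ring, N1-N5 drops to a single bond, and C7-C4 is a double bond where the alkyne had a triple bond. The formal charges of N3 and N5 are gone on the right, and every atom of the product is drawn neutral. In this class two molecules become one; for both reaction energies the reactant side's energy is taken off the product side's: a difference between the separate, relaxed molecules of the two sides; a single level serves throughout, B3LYP-D3(BJ)/def2-SVP in the gas phase, for geometries and harmonic frequencies too; each species counts as an ideal gas at 1 atm, 298.15 K. This step has an electronic reaction energy of -68.8 kcal/mol; in free energy it stands at -51.1 kcal/mol: a correction of +17.7 kcal/mol. The entropy term alone comes to +14.4 kcal/mol: the product is one molecule where two moved and turned freely, and that motion is now vibration; beside the entropy term stands +3.3 kcal/mol of zero-point energy and thermal enthalpy. Over 22,021 computed steps of every class in which two molecules become one (up to 28 non-hydrogen atoms), the median correction is +18.1 kcal/mol, four in five from +16.1 kcal/mol to +19.7 kcal/mol; a step of an unknown class can go by this: add 18.1 kcal/mol to its electronic reaction energy, give or take 2.0 kcal/mol. The margin is too narrow for some kinds of joining, though, whose correction is only about 15 kcal/mol. +17.3 kcal/mol is the median correction of 413 counted steps of this one class; four in five of them lie from +15.5 kcal/mol to +18.9 kcal/mol; the step told here stands inside that range. The finer rule puts the reaction energy in free energy of a further step of the class at its electronic reaction energy plus 17.3 kcal/mol, margin 1.8 kcal/mol, as far as that range reaches from the median; what the margin covers is the correction's spread, not the error of a reaction energy. On this step the coarser rule gives -50.7 kcal/mol against -51.1 kcal/mol computed: 0.4 kcal/mol apart, inside the coarser rule's margin of 2.0 kcal/mol. Worked with the class's median, -68.8 kcal/mol plus 17.3 kcal/mol comes to -51.5 kcal/mol, 0.4 kcal/mol from the computed -51.1 kcal/mol, inside the class's margin of 1.8 kcal/mol; on this step neither rule is the closer.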